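The starting molecule `[CH3:2][O:4][C:6](=O)[NH:8]O` is a carbamate methyl ester with a hydroxyl group on its nitrogen. Its carbonyl carbon C6 bears a doubly bonded oxygen and two singly bonded neighbours, O4 and N8. O4 carries the methyl carbon C2, which bears three hydrogens, and N8 carries a hydroxyl group and one hydrogen. The reaction as drawn is `O=[C:6]([O:4][CH3:2])[NH:8]O>>O[NH:8][CH3:2].O=[C:6]=[O:4]`. Sorted by what happens to the bonds, this step stands with steps that start from one molecule, from two public data sets, recomputed alike, in which likewise a carbon-nitrogen bond forms, a carbon-nitrogen bond breaks, a carbon-oxygen bond breaks and a carbon-oxygen single bond becomes a double bond. The sorting looks at the changing bonds and at which of them share an atom, at nothing beyond in the molecule; the members hold up to 10 non-hydrogen atoms. One molecule goes in and two come out, methylhydroxylamine and carbon dioxide. The methyl group changes partner on the way: C2-O4 breaks and C2-N8 forms. N8-C6 breaks in the same step, and C6-O4 rises to a double bond. At the saddle point C2, O4, C6 and N8 make up a ring of four atoms. New in the nitrogen product is the methyl group: N8 now bears methyl, hydroxyl and one hydrogen. New in the carbon product is the second double bond: C6 now bears two doubly bonded oxygens and no other atom. Both barriers are electronic energies in the gas phase, counted from the minimum at the reactant end of the path, on geometries from B3LYP-D3(BJ)/def2-SVP. Between B3LYP-D3(BJ)/def2-SVP and ωB97M-V/def2-TZVP this step's barrier moves by +3.4 kcal/mol: from 59.9 kcal/mol to 63.3 kcal/mol. In its class, 128 steps computed alike, the same change comes to +1.0 kcal/mol in the median and to between -1.4 kcal/mol and +4.9 kcal/mol in eight of ten: this step lies inside that span. A median move of +1.0 kcal/mol against an allowance of 3.9 kcal/mol: on a next step of this class computed alike the median settles little; the barrier at B3LYP-D3(BJ)/def2-SVP with the median added came within that allowance of the barrier at ωB97M-V/def2-TZVP in eight of ten or more of these steps. On this step itself the barrier at B3LYP-D3(BJ)/def2-SVP lies 3.4 kcal/mol from the one at ωB97M-V/def2-TZVP; the median added brings it to 60.9 kcal/mol, 2.4 kcal/mol away: within the allowance. This step is itself among the 128 steps counted.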